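`C[CH:2]1[O:8]N[C:3](=O)[CH:5]1C`

Three bonds have to be made or broken, C3-O8, C5-C3 and C2-O8, and a fourth, C2-C5, changes its order, in `C[CH:2]1[O:8]N[C:3](=O)[CH:5]1C>>C/[CH:2]=[CH:5]\C.O=[C:3]1N[O:8]1`. The bonds that change in this step: a carbon-oxygen bond forms, a carbon-carbon bond breaks, a carbon-oxygen bond breaks and a carbon-carbon single bond becomes a double bond; the members of its class, steps that start from one molecule, drawn from two public data sets and recomputed here, share this pattern. Of a structure only the changing bonds, and which of them have an atom in common, decide on membership; 10 non-hydrogen atoms is the largest member's size. The starting material `C[CH:2]1[O:8]N[C:3](=O)[CH:5]1C` is a single molecule, a five-membered ring that runs from C2 through O8, a nitrogen, C3 and C5 and back to C2. C2 and C5 each bear a methyl group and a hydrogen. C3 is a carbonyl carbon, and the nitrogen between C3 and O8 carries a hydrogen. The ring comes apart across two of its bonds: C2-O8 breaks and C5-C3 breaks. C3-O8 forms, joining O8 to the carbonyl carbon. At the saddle point the reacting atoms C2, C5, C3 and O8 form a ring of four atoms. Two molecules come out of the step. In `C/[CH:2]=[CH:5]\C`, C2-C5 rises to a double bond, and C2 and C5 each bear one methyl group and one hydrogen, with the two methyl groups drawn cis. The other product, `O=[C:3]1N[O:8]1`, holds a new three-membered ring of C3, the nitrogen and O8, and C3 bears the carbonyl oxygen in that ring. Counted from the minimum at the reactant end of the path: electronic energies, gas phase, geometries from B3LYP-D3(BJ)/def2-SVP throughout. The barrier of this step: 81.3 kcal/mol at B3LYP/def2-SVP; 81.7 kcal/mol at B3LYP-D3(BJ)/def2-SVP; the move, +0.4 kcal/mol. The 343 steps of its class computed alike show -0.1 kcal/mol in the median for that change, eight of ten between -0.8 kcal/mol and +0.4 kcal/mol: this step lies at the upper edge of that span. In the median the class hardly moves, by -0.1 kcal/mol: what matters is the allowance; for a next step of this class computed alike, add the class's median to its barrier at B3LYP/def2-SVP and allow 0.7 kcal/mol either way for the barrier at B3LYP-D3(BJ)/def2-SVP: in the class itself that held for eight of ten or more of the steps. This step's own barriers, 81.3 kcal/mol at B3LYP/def2-SVP and 81.7 kcal/mol at B3LYP-D3(BJ)/def2-SVP, differ by 0.4 kcal/mol; adding the median gives 81.2 kcal/mol and leaves 0.5 kcal/mol: within the allowance; here the barrier at B3LYP/def2-SVP taken as it is lies nearer than the sum. This step belongs to the 343 steps counted.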